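`C[C:4](=[O:5])[O:9][C@:6](C)(C=O)[CH3:7]`

A: C6 carries a methyl group, an aldehyde group, the methyl carbon C7 and the ester oxygen O9. O9 is bonded to the acetyl carbon C4, which bears the carbonyl oxygen O5.

B: Write out the step in full.

A: It is `C[C:4](=[O:5])[O:9][C@:6](C)(C=O)[CH3:7]>>C[C:4]([OH:5])=[O:9].C[C:6](C=O)=[CH2:7]`. The step drawn here, read from left to right, is an ester pyrolysis (syn elimination of an acid from a carboxylic or carbonic ester).

B: Which bonds change?

A: H7 moves from C7 to O5. H7-O5 forms, and H7-C7 and C6-O9 break. C7-C6 rises to a double bond. O9-C4 rises to a double bond, and C4-O5 drops to a single bond. The transition state holds the reacting atoms in a ring of six atoms, and its aldehyde carbonyl group is s-cis to the forming C7-C6 double bond.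

B: What would one expect from the structures alone?

A: The forecaster reasoned that alkyl branches on the tertiary C6 would stabilize a partial positive charge there. It argued that the aldehyde group would oppose that charge somewhat. It expected the barrier to come from balancing the tertiary branching against the aldehyde group. For the reaction energy, the forecaster reasoned that trading a strong carbon-oxygen bond and a carbon-hydrogen bond for a pi bond and an oxygen-hydrogen bond would cost electronic energy. It expected conjugation of the new double bond with the aldehyde to soften that cost.

B: How high is the barrier, then?

A: For the energies, the level is ωB97M-V/def2-TZVP//B3LYP-D3(BJ)/def2-SVP in the gas phase and the energies are given in electronic energy, unless something else is named; a barrier is counted from the reactant at its lowest located minimum. The calculation arrives at a barrier in electronic energy above the reactant at its lowest located minimum at ωB97M-V/def2-TZVP//B3LYP-D3(BJ)/def2-SVP in the gas phase that comes to 49.3 kcal/mol. The blind forecast of 40.0 kcal/mol for the barrier in electronic energy above the reactant at its lowest located minimum at ωB97M-V/def2-TZVP//B3LYP-D3(BJ)/def2-SVP in the gas phase came out 9.3 kcal/mol too low.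

B: What happens to that number with vibrations included?

A: Next comes a barrier in electronic energy with zero-point energy above the reactant at its lowest located minimum at ωB97M-V/def2-TZVP//B3LYP-D3(BJ)/def2-SVP in the gas phase that comes to 45.1 kcal/mol, and then a barrier in enthalpy above the reactant at its lowest located minimum at ωB97M-V/def2-TZVP//B3LYP-D3(BJ)/def2-SVP in the gas phase that comes to 45.0 kcal/mol.

B: And free energy?

A: Here the calculation yields a barrier in free energy (harmonic, 1 atm) above the reactant at its lowest located minimum at ωB97M-V/def2-TZVP//B3LYP-D3(BJ)/def2-SVP in the gas phase that comes to 44.6 kcal/mol.

B: With the low modes treated separately?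

A: That treatment gives a barrier in free energy (low modes after Grimme, 1 atm) above the reactant at its lowest located minimum at ωB97M-V/def2-TZVP//B3LYP-D3(BJ)/def2-SVP in the gas phase that comes to 45.0 kcal/mol.

B: What does the standard state do?

A: The standard state of a free energy is the fixed pressure or concentration of each dissolved species at which that free energy is defined. Changing it gives a barrier in free energy (harmonic, 1 M) above the reactant at its lowest located minimum at ωB97M-V/def2-TZVP//B3LYP-D3(BJ)/def2-SVP in the gas phase that comes to 44.6 kcal/mol.

B: Now the same geometries with other functionals.

A: Keeping the structures of the saddle point and of the minima on both sides as B3LYP-D3(BJ)/def2-SVP gave them, the barrier in electronic energy above the reactant at its lowest located minimum in the gas phase is 43.2 kcal/mol at B3LYP-D3(BJ)/def2-SVP, 45.6 kcal/mol at PBE0-D3(BJ)/def2-SVP, 48.9 kcal/mol at ωB97X-D/def2-SVP and 49.3 kcal/mol at ωB97M-V/def2-TZVP.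

B: And a continuum solvent?

A: Going from the gas phase to the SMD (solvation model based on density) continuum model of acetonitrile at B3LYP-D3(BJ)/def2-SVP, in electronic energy, moves the barrier, counted from the reactant at its lowest located minimum, by 0.3 kcal/mol, which counts as about the same. Going from the gas phase to the SMD (solvation model based on density) continuum model of toluene at B3LYP-D3(BJ)/def2-SVP, in electronic energy, moves the barrier, counted from the reactant at its lowest located minimum, by 0.2 kcal/mol, which counts as about the same.

B: Where does the step lead?

A: The step carries a 9.9 kcal/mol reaction energy in electronic energy between the minima at the two ends of the path at ωB97M-V/def2-TZVP//B3LYP-D3(BJ)/def2-SVP in the gas phase. It also has a 15.3 kcal/mol reaction energy in electronic energy between the separate, relaxed molecules of the two sides at ωB97M-V/def2-TZVP//B3LYP-D3(BJ)/def2-SVP in the gas phase. The blind forecast of 10.0 kcal/mol for the reaction energy in electronic energy between the separate, relaxed molecules of the two sides at ωB97M-V/def2-TZVP//B3LYP-D3(BJ)/def2-SVP in the gas phase came out 5.3 kcal/mol too low.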